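We have this on the board: `c1coc([C:1]2=[CH:11][C@@H:7]3[CH:5]=[CH:9][C@H:6]2[CH2:2][CH2:8]3)n1>>c1coc(-[c:1]2[cH:6][cH:9][cH:5][cH:7][cH:11]2)n1.[CH2:2]=[CH2:8]`. Let us stay with the left-hand structure for a moment. The oxazole ring hangs on C1, and C1 carries a double bond to C11. C1 is also joined to the bridgehead C6, while C11 is joined to the other bridgehead, C7. Two further bridges span C6 and C7: a saturated one through the methylene carbons C2 and C8, and an unsaturated one through C5 and C9. Reading left to right, C6-C2 and C7-C8 break. That frees C2 and C8 as `C=C` and leaves C1, C11, C7, C5, C9 and C6 as the carbon ring of `[cH:5]1[cH:9][cH:6][c:1](-c2ncco2)[cH:11][cH:7]1`. The oxazole ring stays on C1 on both sides.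

The step drawn here, read from left to right, is a retro-Diels-Alder loss of an alkene from a bicyclooctadiene to an arene.

The forecaster reasoned that breaking two carbon-carbon single bonds costs a great deal. It thought that forming the arene and opening the cage would more than repay that cost. It judged that electronic energy alone should carry the step clearly downhill. For the climb, the forecaster argued that both bonds must stretch together and that the ring must flatten ahead of any gain from the arene. It expected the oxazole ring on C1 to ease that climb slightly.

Now we need an energy. From here on, energies are given in electronic energy at ωB97M-V/def2-TZVP//B3LYP-D3(BJ)/def2-SVP in the gas phase and a barrier is counted from the reactant at its lowest located minimum, unless something else is named. For the climb to the saddle point, the calculation arrives at a barrier of 35.6 kcal/mol at ωB97M-V/def2-TZVP//B3LYP-D3(BJ)/def2-SVP in the gas phase, in electronic energy, above the reactant at its lowest located minimum. Concerning that height, the blind forecast of 36.0 kcal/mol for the barrier in electronic energy above the reactant at its lowest located minimum at ωB97M-V/def2-TZVP//B3LYP-D3(BJ)/def2-SVP in the gas phase proved 0.4 kcal/mol too high, which counts as a hit.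

Next we ask what the choice of method does to the height. Level after level on the same structures (the saddle point and the minima on both sides, from B3LYP-D3(BJ)/def2-SVP), the barrier in electronic energy above the reactant at its lowest located minimum in the gas phase reads 29.4 kcal/mol at B3LYP-D3(BJ)/def2-SVP, 29.3 kcal/mol at B3LYP-D3(BJ)/6-31G(d), 33.4 kcal/mol at PBE0-D3(BJ)/def2-TZVP and 35.6 kcal/mol at ωB97M-V/def2-TZVP. We can take two of those steps one at a time. In electronic energy in the gas phase, the change from B3LYP-D3(BJ)/def2-SVP to PBE0-D3(BJ)/def2-TZVP//B3LYP-D3(BJ)/def2-SVP raises the barrier, counted from the reactant at its lowest located minimum, by 4.0 kcal/mol. Alongside it, In electronic energy in the gas phase, the change from B3LYP-D3(BJ)/def2-SVP to B3LYP-D3(BJ)/6-31G(d)//B3LYP-D3(BJ)/def2-SVP moves the barrier, counted from the reactant at its lowest located minimum, by 0.1 kcal/mol: the two values count as about the same.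

Last comes the surrounding medium, with two continuum descriptions for each of two solvents. Here the barrier, counted from the reactant at its lowest located minimum, moves by 0.4 kcal/mol on the way from the gas phase into a conductor-like polarizable continuum model of acetonitrile, at B3LYP-D3(BJ)/def2-SVP, in electronic energy: the two values count as about the same. In the second description, the barrier, counted from the reactant at its lowest located minimum, moves by 0.2 kcal/mol on the way from the gas phase into the SMD (solvation model based on density) continuum model of acetonitrile, at B3LYP-D3(BJ)/def2-SVP, in electronic energy: the two values count as about the same. Turning to the other solvent, the barrier, counted from the reactant at its lowest located minimum, moves by 0.2 kcal/mol on the way from the gas phase into a conductor-like polarizable continuum model of toluene, at B3LYP-D3(BJ)/def2-SVP, in electronic energy: the two values count as about the same. And once more, the barrier, counted from the reactant at its lowest located minimum, moves by 0.5 kcal/mol on the way from the gas phase into the SMD (solvation model based on density) continuum model of toluene, at B3LYP-D3(BJ)/def2-SVP, in electronic energy: the two values count as about the same.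

Now we go to where the step leads. The path ends at a -0.5 kcal/mol reaction energy at ωB97M-V/def2-TZVP//B3LYP-D3(BJ)/def2-SVP in the gas phase, in electronic energy, between the minima at the two ends of the path. We also have a -5.3 kcal/mol reaction energy at B3LYP-D3(BJ)/def2-SVP in the gas phase, in electronic energy, between the minima at the two ends of the path. The two sides show a 2.3 kcal/mol reaction energy at ωB97M-V/def2-TZVP//B3LYP-D3(BJ)/def2-SVP in the gas phase, in electronic energy, between the separate, relaxed molecules of the two sides. The blind forecast of -25.0 kcal/mol for the reaction energy in electronic energy between the separate, relaxed molecules of the two sides at ωB97M-V/def2-TZVP//B3LYP-D3(BJ)/def2-SVP in the gas phase proved 27.3 kcal/mol too low.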